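`NC(=O)[CH2:9]/[CH:4]=[CH:5]\[CH:3]=[CH:2]/[CH:8]=[CH2:10]>>NC(=O)/[CH:9]=[CH:4]/[CH:5]=[CH:3]\[CH:2]=[CH:8]/[CH3:10]` and `F[CH2:9]/[CH:4]=[CH:5]\[CH:3]=[CH:2]/[CH:8]=[CH2:10]>>F/[CH:9]=[CH:4]/[CH:5]=[CH:3]\[CH:2]=[CH:8]/[CH3:10]`.

The two reactions shown share their class: either one, taken from left to right as drawn, is a [1,7]-sigmatropic hydrogen shift.

Same in both: a chain of seven labelled carbons, running C9, C4, C5, C3, C2, C8, C10, and the hydrogen H9. On the left-hand side of the carbamoyl member and of the fluoro member, C9 is a saturated carbon holding H9, and C10 is a methylene end. On the right-hand side, the former H9 sits on C10, now a methyl end, and C9 is doubly bonded to C4. Bond changes, told once for both: the right-hand side has the new H9-C10 bond, and H9-C9 is gone. C9-C4, C5-C3 and C2-C8 each rise to a double bond. C4-C5, C3-C2 and C8-C10 each drop to a single bond. The one group changed is the substituent on C9: the carbamoyl member has a carbamoyl group there, bonded through its carbon, and the fluoro member has a fluorine atom. On both sides that group sits on C9 itself, directly on an atom whose bonds change, at the opposite end of the chain from C10.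

Right-hand side less left-hand side, taken between the reactant and the product, each at its lowest located minimum: that is either member's reaction energy; two reaction energies within 1.0 kcal/mol of each other are too close to call; otherwise the more negative one is named as the lower; structures are not part of the comparison: reactants and products are the gas-phase ones in both media; the four reaction energies are electronic energies, computed at B3LYP-D3(BJ)/def2-SVP. Taken in the gas phase, the reaction energy is -5.1 kcal/mol in the carbamoyl member's case and -4.7 kcal/mol in the fluoro member's; the two differ by 0.4 kcal/mol: too close to call. In a conductor-like polarizable continuum model of toluene the carbamoyl member shows a reaction energy of -5.6 kcal/mol, the fluoro member one of -4.4 kcal/mol: a difference of 1.2 kcal/mol, and the carbamoyl member lies lower. Run the fluoro member's reaction forwards and the carbamoyl member's backwards, on paper: the energy of that exchange is the fluoro member's reaction energy less the carbamoyl member's. Between the gas phase and the conductor-like model of toluene the shifts in reaction energy are -0.5 kcal/mol for the carbamoyl member, +0.3 kcal/mol for the fluoro member; the difference was +0.4 kcal/mol and becomes +1.2 kcal/mol: a change of 0.8 kcal/mol. Within the class (140 counted pairs from 63 reactions), a reaction energy shifts by 0.1 kcal/mol in the median, a difference by 0.1 kcal/mol (sizes only); eight in ten differences change by 0.3 kcal/mol at most; a lower member can be named in the gas phase in 90 pairs: in the conductor-like model of toluene the same member is lower in 88, the other in none, and the call is too close in 2; this pair was itself counted. In the case of one more pair from this class, the difference in the conductor-like model of toluene can be put equal to the one in the gas phase, a rule that is off by 0.3 kcal/mol or less eight times out of ten; in 88 of the 90 ranked pairs the lower member stays the same; for a single reaction energy the median shift, 0.1 kcal/mol, is not above the 0.1 kcal/mol by which a difference changes; what is measured is the change of medium, not the error of the continuum model. Carried over unchanged, this pair's difference would be off by 0.8 kcal/mol, outside the 0.3 kcal/mol allowed; in the gas phase no lower member can be named, while in the conductor-like model of toluene the carbamoyl member lies lower.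

How often such an estimate holds was counted on some computed cases of the class; for further cases it may hold less often.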